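Student: How high is the barrier when the formyl group of `C[C@:5]1([O:3][CH:7]=O)C[C:2]1(O)O` shifts from oxygen to carbon, and how close did a forecast from the structures alone come?

Let me begin with what the forecaster could see, and what not. It had the drawn reactant, the drawn product `C[C:5](=[O:3])C[C:2](O)(O)[CH:7]=O`, the list of bonds that change, and the level and medium of the calculation. It had no energy, no length and no bond order. The structures themselves say this much. In the reactant, C5 and C2 are neighbours in a three-membered ring; C5 carries a methyl group and the oxygen O3, and O3 carries the formyl carbon C7. C2 carries two hydroxyl groups. In the product the ring is open. C2-C5 breaks, C7-O3 breaks, and C2-C7 forms. C5-O3 rises to a double bond, so C5 is a ketone carbon in the product, and C7 is an aldehyde carbon bonded to C2. The reacting atoms C2, C5, O3 and C7 form a ring of four atoms at the transition state.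

Now the reasoning of the forecast. The forecaster pictured the electrons of the ring bond attacking the formyl carbon while the formyl group leaves its oxygen. It reasoned that such a ring bond should be a poor nucleophile toward a formate carbon. It thought that the four-membered arrangement would have to be distorted. It argued that the two hydroxyl groups would pull electrons inductively and should discourage negative character on their carbon; that reasoning is mistaken, since an inductive pull stabilises negative character. The forecaster reasoned that the methyl group would help a little by supporting positive character on the ketone carbon. From these points it guessed its barrier. For the geometry, the forecaster expected the new carbon-carbon bond to be partly made and expected the carbon-oxygen bond to be considerably stretched. The forecaster judged that making and breaking would be about evenly advanced, and it expected energy to be released, so it guessed a central transition state.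

Then the calculation, geometry before energy. The saddle point shows lengths of 1.91 Å for C2-C5 and 1.69 Å for C7-O3 and 2.12 Å for C2-C7 at the transition state. For the electronic side a convention is needed: charges are IAO charges and bond orders are Wiberg bond orders in the IAO basis, at B3LYP-D3(BJ)/def2-SVP on the data set's geometries. The calculation gives C2-C5 with a bond order of 0.37 at the transition state, C7-O3 with a bond order of 0.52 and C2-C7 with a bond order of 0.33. The bond to the oxygen appears as C5-O3 with a bond order of 1.15. On how far the bonds have changed: the three forming and breaking bonds have made 49% of their change in bond order on average.

For the energies a word on convention: unless something else is named, an energy here is an electronic energy at B3LYP-D3/TZVP in the gas phase, and a barrier is counted from the reactant as the data set optimised it on its own. The RGD1 data set gives the energies, at B3LYP-D3/TZVP; ours, on the set's geometries, are the bond orders and charges, at B3LYP-D3(BJ)/def2-SVP; the set assigned the saddle point to this reaction with a trained classifier, and it reports no path followed from it at a DFT level. The data set lists this step in the opposite direction: the side told here as the reactant is the one that it lists as the product, and the barrier told here is counted from the data set's own energies of the saddle point and of that side. The calculation gives a barrier in electronic energy at B3LYP-D3/TZVP in the gas phase (above the reactant as the data set optimised it on its own) that comes to 57.4 kcal/mol. Between the two sides it gives a reaction energy of -18.1 kcal/mol in electronic energy at B3LYP-D3/TZVP in the gas phase (between the molecules of the two sides, each as the data set optimised it on its own). For the way back it gives a reverse barrier of 75.6 kcal/mol in electronic energy at B3LYP-D3/TZVP in the gas phase (above the product as the data set optimised it on its own).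

Now the verdicts, item by item. On the breaking bond to oxygen: the blind forecast of 1.80 Å for C7-O3 at the transition state was 0.11 Å too long, which counts as a hit. On the forming bond: the forecast of 2.05 Å for C2-C7 was 0.07 Å too short, which counts as a hit. On the position of the saddle point: the blind forecast that the transition state would be central holds: the saddle point is central. On the barrier: the blind forecast of 38.0 kcal/mol for the barrier in electronic energy at B3LYP-D3/TZVP in the gas phase (above the reactant as the data set optimised it on its own) was 19.4 kcal/mol too low.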